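`N[C:3](O)([N:4]=[C:8]=O)[CH2:1][OH:2]`

Six atoms carry the whole change, and at the saddle point they stand in one ring: C3, C1, O2, H2, N4 and C8. Before any energy is quoted, what does each of them have to do? The starting molecule is `N[C:3](O)([N:4]=[C:8]=O)[CH2:1][OH:2]`. Its central carbon C3 bears an amino group, a hydroxyl group, a hydroxymethyl arm made of C1, O2 and H2, and an isocyanate group attached through N4. The products are `N[C:3]1(O)[C:8](=O)[NH:4]1` and `[O:2]=[CH2:1]`.

Read bond by bond, C3-C1 breaks and O2-H2 breaks, so the arm leaves as formaldehyde while C1-O2 rises to a double bond. The hydrogen does not leave with it. N4-H2 forms on the isocyanate nitrogen, and C3-C8 forms between the central carbon and the isocyanate carbon. N4-C8 drops to a single bond. C3, N4 and C8 are then joined pairwise, so the product that keeps them holds a ring of three atoms with a carbonyl group on C8.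

How high is the saddle point for such a reshuffle, and where does the product side lie? A number only means something once its convention is fixed: unless something else is named, an energy here is an electronic energy at B3LYP-D3(BJ)/def2-SVP in the gas phase, and a barrier is counted from the minimum at the reactant end of the path. On its own geometries, the step has a barrier of 89.8 kcal/mol in electronic energy above the minimum at the reactant end of the path at B3LYP-D3(BJ)/def2-SVP in the gas phase. For the two ends of the path, the computed result is a reaction energy in electronic energy between the minima at the two ends of the path at B3LYP-D3(BJ)/def2-SVP in the gas phase that comes to 49.8 kcal/mol.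

A sceptic now asks how much of that barrier belongs to the molecule and how much to the chosen level. What happens when the dispersion term alone is taken away? The single points then yield a barrier of 90.0 kcal/mol in electronic energy above the minimum at the reactant end of the path at B3LYP/def2-SVP//B3LYP-D3(BJ)/def2-SVP in the gas phase. Set against the starting value, at B3LYP-D3(BJ)/def2-SVP, in electronic energy, the D3(BJ) dispersion term moves the barrier, counted from the minimum at the reactant end of the path, by 0.2 kcal/mol, which counts as about the same. The same single points give a reaction energy in electronic energy between the minima at the two ends of the path at B3LYP/def2-SVP//B3LYP-D3(BJ)/def2-SVP in the gas phase that comes to 48.0 kcal/mol.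

What does the next level in the series say? Here the step shows a barrier of 96.8 kcal/mol in electronic energy above the minimum at the reactant end of the path at M06-2X/def2-TZVP//B3LYP-D3(BJ)/def2-SVP in the gas phase. As for the shift, going from B3LYP-D3(BJ)/def2-SVP to M06-2X/def2-TZVP//B3LYP-D3(BJ)/def2-SVP, in electronic energy in the gas phase, raises the barrier, counted from the minimum at the reactant end of the path, by 7.0 kcal/mol. Between the end points there is a reaction energy in electronic energy between the minima at the two ends of the path at M06-2X/def2-TZVP//B3LYP-D3(BJ)/def2-SVP in the gas phase that comes to 53.6 kcal/mol.

One level remains to be asked. For the two ends it returns a reaction energy in electronic energy between the minima at the two ends of the path at ωB97M-V/def2-TZVP//B3LYP-D3(BJ)/def2-SVP in the gas phase that comes to 51.8 kcal/mol. The saddle point comes with a barrier of 97.4 kcal/mol in electronic energy above the minimum at the reactant end of the path at ωB97M-V/def2-TZVP//B3LYP-D3(BJ)/def2-SVP in the gas phase. Against the geometry's own level, going from B3LYP-D3(BJ)/def2-SVP to ωB97M-V/def2-TZVP//B3LYP-D3(BJ)/def2-SVP, in electronic energy in the gas phase, raises the barrier, counted from the minimum at the reactant end of the path, by 7.5 kcal/mol.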